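The forecaster thought first of a shift of one carbon substituent from the nitrogen to the oxygen of a three-atom unit. What do the drawn structures themselves say? The reactant is `C=[C:8](N)[N:6](O)[C:5](N)=[O:9]` and the product is `C=[C:8](N)[O:9]/[C:5](N)=[N:6]\O`. Between the two drawings N6-C8 breaks and C8-O9 forms. N6-C5 rises to a double bond, and C5-O9 drops to a single bond. The product side is one molecule, and the reacting atoms C8, N6, C5 and O9 form a ring of four atoms at the transition state.

What would have to be known to guess the height of the barrier? The forecaster reasoned that a four-membered cyclic transition state should offer poor overlap to a trigonal carbon that has to bridge nitrogen and oxygen at once. It reasoned that the amino group on C8 would make that carbon a poor acceptor for the incoming oxygen. The forecaster judged that the hydroxyl group on N6 should make the nitrogen a somewhat better leaving group, which it thought would help only slightly. From these reasons it expected a high barrier.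

What would have to be known to place the transition state? The forecaster assumed that the two sides should be of comparable stability, and it held that the bond broken and the bond formed are of similar kind. The forecaster concluded that the transition state should be central, with C8 expected to stand about equally distant from N6 and O9 and both partial bonds expected to be stretched.

Now the geometry. The saddle point of the calculation shows lengths of 2.04 Å for C8-O9 and 2.05 Å for N6-C8 at the transition state. A length alone does not tell how much bonding is left, so a measure of bonding is needed: the charges are IAO charges and the bond orders are of Wiberg's kind, in the IAO basis, at B3LYP-D3(BJ)/def2-SVP on the data set's geometries. By that measure the calculation gives C8-O9 with a bond order of 0.30 at the transition state and N6-C8 with a bond order of 0.35. The two other bonds of the ring appear as N6-C5 with a bond order of 1.34 and C5-O9 with a bond order of 1.35. On how far each has come: C8-O9 has made 31% of its change in bond order, and N6-C8 has made 66% of its change in bond order. For the pair as a whole, on average the two forming and breaking bonds stand at 49% of their change in bond order. How is the charge spread over the three atoms of the shift? The calculation gives C8 with a charge of 0.29 e, N6 with a charge of -0.27 e and O9 with a charge of -0.51 e.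

Next the energies, and with them the question of what kind they are: unless something else is named, an energy here is an electronic energy at B3LYP-D3/TZVP in the gas phase, and a barrier is counted from the reactant as the data set optimised it on its own. The energies are the RGD1 data set's own, at B3LYP-D3/TZVP; the set assigned the saddle point to this reaction with a trained classifier and reports no path followed from it at a DFT level; bond orders and charges are ours, at B3LYP-D3(BJ)/def2-SVP on the data set's geometries. For the forward direction the calculation gives a barrier of 58.4 kcal/mol in electronic energy at B3LYP-D3/TZVP in the gas phase (above the reactant as the data set optimised it on its own). How do the two sides stand to each other? The calculation gives a reaction energy of 18.4 kcal/mol in electronic energy at B3LYP-D3/TZVP in the gas phase (between the molecules of the two sides, each as the data set optimised it on its own). At this level the reaction is more uphill than the forecaster's guess of comparable stability implied. The way back has a reverse barrier of 40.0 kcal/mol in electronic energy at B3LYP-D3/TZVP in the gas phase (above the product as the data set optimised it on its own).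

The verdicts remain, one guess at a time. On the forming bond: the blind forecast of 1.95 Å for C8-O9 at the transition state came out 0.09 Å too short, which counts as a hit. On the breaking bond: the forecast of 1.90 Å for N6-C8 came out 0.15 Å too short, which counts as a hit. On the position of the saddle point: the blind forecast that the transition state would be central holds: this is a central transition state. On the height: the blind forecast of 40.0 kcal/mol for the barrier in electronic energy at B3LYP-D3/TZVP in the gas phase (above the reactant as the data set optimised it on its own) came out 18.4 kcal/mol too low.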